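`CN(C)/[CH:2]=[CH:1]/[CH:6]=[CH2:9].C/[CH:5]=[CH:4]/C#N`

Two bonds have to be made in this step, C9-C4 and C2-C5, and none is broken outright. The diene `[CH2:9]=[CH:6]/[CH:1]=[CH:2]/N(C)C` carries a dimethylamino group on C2 and ends in a methylene group at C9; its partner `C/[CH:5]=[CH:4]/C#N` bears a cyano group on C4 and a methyl group on C5. With labels the reaction is `CN(C)/[CH:2]=[CH:1]/[CH:6]=[CH2:9].C/[CH:5]=[CH:4]/C#N>>CN(C)[C@@H:2]1[CH:1]=[CH:6][CH2:9][C@@H:4](C#N)[C@@H:5]1C`. As drawn, C9-C6 drops to a single bond, C1-C2 drops to a single bond and C4-C5 drops to a single bond, while C6-C1 rises to a double bond. The product `C[C@H]1[C@H](C#N)CC=C[C@H]1N(C)C` is a cyclohexene in which the amino-bearing carbon stands next to the methyl-bearing one. At the saddle point the reacting atoms form a ring of six atoms, and the approach located is the exo one.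

What remains open for a reader of such a case is a matter of numbers. How high is the barrier of this step, and how far does that figure depend on the level at which the energy is evaluated? The saddle point and the minima on both sides were optimised once; every other level enters as a single point on those structures. On conventions, barriers are counted from the separated molecules; unless something else is named they are given in electronic energy, in the gas phase, at B3LYP-D3(BJ)/def2-SVP.

At the level of the geometries the calculation gives a 17.1 kcal/mol barrier in electronic energy above the separated molecules at B3LYP-D3(BJ)/def2-SVP in the gas phase. The accompanying energy balance is a -30.6 kcal/mol reaction energy in electronic energy between the separate, relaxed molecules of the two sides at B3LYP-D3(BJ)/def2-SVP in the gas phase.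

The levels are taken here in the order of their names. For the closest relative of the geometry's own level, going from B3LYP-D3(BJ)/def2-SVP to B3LYP/def2-SVP//B3LYP-D3(BJ)/def2-SVP, in electronic energy in the gas phase, raises the barrier, counted from the separated molecules, by 12.2 kcal/mol. The result is a 29.3 kcal/mol barrier in electronic energy above the separated molecules at B3LYP/def2-SVP//B3LYP-D3(BJ)/def2-SVP in the gas phase, beside a -19.2 kcal/mol reaction energy in electronic energy between the separate, relaxed molecules of the two sides at B3LYP/def2-SVP//B3LYP-D3(BJ)/def2-SVP in the gas phase.

Next come the two levels that share a second functional. With the same basis set as the geometries, going from B3LYP-D3(BJ)/def2-SVP to PBE0-D3(BJ)/def2-SVP//B3LYP-D3(BJ)/def2-SVP, in electronic energy in the gas phase, lowers the barrier, counted from the separated molecules, by 2.3 kcal/mol. This single point yields a 14.8 kcal/mol barrier in electronic energy above the separated molecules at PBE0-D3(BJ)/def2-SVP//B3LYP-D3(BJ)/def2-SVP in the gas phase, and with it a -39.8 kcal/mol reaction energy in electronic energy between the separate, relaxed molecules of the two sides at PBE0-D3(BJ)/def2-SVP//B3LYP-D3(BJ)/def2-SVP in the gas phase. With the other basis set, going from B3LYP-D3(BJ)/def2-SVP to PBE0-D3(BJ)/def2-TZVP//B3LYP-D3(BJ)/def2-SVP, in electronic energy in the gas phase, moves the barrier, counted from the separated molecules, by 0.4 kcal/mol, which counts as about the same. The value obtained is a 17.5 kcal/mol barrier in electronic energy above the separated molecules at PBE0-D3(BJ)/def2-TZVP//B3LYP-D3(BJ)/def2-SVP in the gas phase, and the balance of the step is a -34.5 kcal/mol reaction energy in electronic energy between the separate, relaxed molecules of the two sides at PBE0-D3(BJ)/def2-TZVP//B3LYP-D3(BJ)/def2-SVP in the gas phase.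

Two levels remain. For one of them, going from B3LYP-D3(BJ)/def2-SVP to ωB97X-D/def2-SVP//B3LYP-D3(BJ)/def2-SVP, in electronic energy in the gas phase, raises the barrier, counted from the separated molecules, by 3.0 kcal/mol. The corresponding figures are a 20.1 kcal/mol barrier in electronic energy above the separated molecules at ωB97X-D/def2-SVP//B3LYP-D3(BJ)/def2-SVP in the gas phase and a -39.6 kcal/mol reaction energy in electronic energy between the separate, relaxed molecules of the two sides at ωB97X-D/def2-SVP//B3LYP-D3(BJ)/def2-SVP in the gas phase. For the other, going from B3LYP-D3(BJ)/def2-SVP to ωB97M-V/def2-TZVP//B3LYP-D3(BJ)/def2-SVP, in electronic energy in the gas phase, raises the barrier, counted from the separated molecules, by 5.6 kcal/mol. That single point returns a 22.7 kcal/mol barrier in electronic energy above the separated molecules at ωB97M-V/def2-TZVP//B3LYP-D3(BJ)/def2-SVP in the gas phase, accompanied by a -35.1 kcal/mol reaction energy in electronic energy between the separate, relaxed molecules of the two sides at ωB97M-V/def2-TZVP//B3LYP-D3(BJ)/def2-SVP in the gas phase.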